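On the alkene `CC[C:4](C(=O)OC)=[CH2:7]`, C4 carries two groups, an ethyl group and a methyl ester group, whereas C7 is a methylene end with two hydrogens and no other substituent. On the nitrile oxide `[CH:3]#[N+:1][O-:2]`, C3 bears one hydrogen and is triply bonded to N1; N1 carries a formal positive charge and is singly bonded to O2, which carries a formal negative charge. The step as drawn is `[CH:3]#[N+:1][O-:2].CC[C:4](C(=O)OC)=[CH2:7]>>CC[C@:4]1(C(=O)OC)[O:2][N:1]=[CH:3][CH2:7]1`. As drawn, from left to right, this step is a 1,3-dipolar cycloaddition of a nitrile oxide to an alkene.

Two bonds form in this step. C3-C7 joins the carbon end of the nitrile oxide to the methylene end of the alkene, and O2-C4 joins the oxygen end of the nitrile oxide to the alkene carbon that carries the ethyl and ester groups. C3-N1 drops to a double bond, and C7-C4 drops to a single bond. N1-O2 is drawn as a single bond on both sides of the arrow. The product is a five-membered ring of one oxygen, one nitrogen and three carbons, closed through the new C3-C7 and O2-C4 bonds, and it carries no formal charges. C4 is now a stereocentre, drawn as one configuration, and bears O2, C7, the ethyl group and the ester group. C3 keeps its hydrogen and now bears C7 as a new neighbour, and C7 is a ring methylene between C3 and C4.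

Barriers from the separated molecules, in electronic energy, in the gas phase, on geometries optimised at B3LYP-D3(BJ)/def2-SVP. The barrier of this step: 6.3 kcal/mol at B3LYP-D3(BJ)/def2-SVP; 11.4 kcal/mol at ωB97M-V/def2-TZVP; the move, +5.1 kcal/mol. The class's own record, 1,453 steps computed alike: a median move of +4.9 kcal/mol, eight of ten from +3.8 kcal/mol to +5.7 kcal/mol: this step lies inside that span. For a next step of this class computed alike: add the class's median to the barrier at B3LYP-D3(BJ)/def2-SVP and allow for 1.1 kcal/mol: so near the sum came to the barrier at ωB97M-V/def2-TZVP in eight of ten or more of these steps. Tried on this step: 11.2 kcal/mol expected, 11.4 kcal/mol found at ωB97M-V/def2-TZVP: off by 0.2 kcal/mol, inside the allowance.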